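Here is the step: `c1cc(c(C/C=C(/CO)C)c2C=C(C[OH:3])OCc12)O.[n+:2]1(ccn(c1)C)[C:1](=O)C.[O-:8]C(C)=O>>OC/C(=C/Cc1c(O)ccc2c1C=C(C[O:3][C:1](=O)C)OC2)C.O=C(C)[OH:8].n1(cc[n:2]c1)C`. The forecaster thought that the acetyl methylimidazolium would be a very strong electrophile. The forecaster was shown the structures, the bonds that change, the method and the questions, and no number. What happens here is an acyl transfer from an acyl imidazolium ion to an alcohol, with a carboxylate taking the proton.

I read the atoms off the drawing. In the acetyl methylimidazolium, C1 is the acetyl carbon and it is bonded to the ring nitrogen N2. N2 carries the formal positive charge. In the substrate, O3 is a hydroxyl oxygen and it bears H3. In the acetate, O8 carries the negative charge. O3-C1 forms and H3-O8 forms. C1-N2 breaks and O3-H3 breaks. I keep these labels and move on.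

The forecaster reasoned that the cationic ring nitrogen would be an excellent leaving group. The forecaster argued that in the gas phase the acetate and the cation should form a tight ion pair. That pair would lower the energy of the reactants, and the forecaster thought that reorganising it would be the main cost. Against this, acetate should raise the nucleophilicity of O3 by pulling on H3. Neutralising the charges should give a large driving force. The forecaster concluded that the step would be strongly downhill, and that the barrier would sit above a bare collapse but under an uncatalysed attack of an alcohol on an ordinary amide.

The forecaster reasoned that a step so exothermic would have an early transition state in terms of oxygen approach. The forecaster expected O3-C1 at that transition state to be clearly longer than a normal ester single bond. The forecaster judged C1-N2 long and weak for an amide-type link because the ring lone pair was tied up in the ring. It expected that bond to stretch at the transition state.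

Now the calculation: gas-phase electronic energy is meant, measured from the minimum at the start of the path; at the reactant end the molecules lie together as a single complex. The source of both energies and geometries is OrbMol v2, which is a neural network potential. The potential was fitted to ωB97M-V with def2-TZVPD. The electronic energies were corrected by a small network trained on similar steps at the potential's target DFT level.

How high is the step? The climb comes out as a barrier of 3.4 kcal/mol. The blind guess of 11.0 kcal/mol for the barrier lies 7.6 kcal/mol over the calculated value. The step comes to a -23.1 kcal/mol reaction energy, between the two end minima, where the products stay together as one complex. Only one starting conformer and arrangement of the partners was followed.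

Now the proton. I begin with O3-H3 measuring 1.02 Å at the reactant end of the path. Then I read O3-H3 measuring 1.19 Å in the transition state and H3-O8 measuring 1.22 Å at the transition state. I close this bond with H3-O8 at 0.98 Å in the path's last minimum. The bond orders are of Wiberg's kind, taken from GFN2-xTB. I put a bond order of 0.41 for O3-H3 in the transition state next to a bond order of 0.42 for H3-O8.

The attacking oxygen comes next. I find a bond order of 0.31 for O3-C1. I note O3-C1 measuring 1.96 Å at the saddle. The forecast of 1.80 Å for O3-C1 is 0.16 Å shorter than the calculated value. The other side of the step gives O3-C1 of length 1.36 Å at the product end of the path.

Then the bond to the ring. I find a bond order of 0.84 for C1-N2 in the transition state. I begin the lengths with a C1-N2 distance of 1.46 Å at the start of the path, and I set C1-N2 measuring 1.50 Å in the transition structure beside it. The guess of 1.62 Å for C1-N2 is 0.12 Å longer than the calculated value. Zero-point energy is missing from the electronic energies, and a hydrogen moves in this step. At the end of this path the imidazole has left the carbon; a shallow tetrahedral adduct on the way is not ruled out at the reference level.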